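On seeing `[CH3:7][CH2:8][C:4](=O)C=O` set beside `C=C` and `O=CC=O`, the forecaster thought of a four-centre fragmentation with poor orbital overlap. The forecaster reasoned that such a ring of reacting atoms would carry a very high barrier. It reasoned that nothing at the reacting carbons would give polar help.

What would bring the barrier down at all? The forecaster argued that the neighbouring aldehyde group should stabilise acyl-like character on C4 a little, and that it should weaken the bond from C4 to the alkyl group slightly. The forecaster concluded that the barrier would lie somewhat below that of a plain alkane elimination of the same kind.

Where would the hydrogen sit? The forecaster pictured H7 between the two carbons. It expected H7 to be substantially detached from C7 but not tightly bound to C4. Both distances were expected to be stretched beyond normal bonded lengths, and the one to C4 was guessed to be the longer of the two.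

How would the transition state look as a whole? The forecaster assumed that the heavy-atom bond would be largely broken and that the ethene fragment would be fairly well developed. The forecaster judged that the transition state would be late.

What do the drawn structures themselves say? The labelled reaction is `O=C[C:4](=O)[CH2:8][CH3:7]>>[CH2:7]=[CH2:8].O=C[CH:4]=O`. In the reactant C4 carries the ethyl group through C8, and H7 sits on the terminal carbon C7. In the products the former H7 sits on C4. C4-H7 forms, C7-H7 breaks and C8-C4 breaks. C8-C7 rises to a double bond. The reacting atoms H7, C7, C8 and C4 form a ring of four atoms at the saddle point.

Bond orders (Wiberg, IAO basis) and IAO charges are ours, at B3LYP-D3(BJ)/def2-SVP on the geometries of the RGD1 data set. The saddle point and the energies are that set's own: electronic energies at B3LYP-D3/TZVP in the gas phase, each side as the set optimised it, each molecule on its own. The set assigned the saddle point to this reaction with a trained classifier, and it reports no path followed from it at a DFT level.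

How close is the hydrogen to its new partner? The optimised saddle point has C4-H7 measuring 1.24 Å at the transition state. On that distance, the forecast of 1.50 Å for C4-H7 was 0.26 Å too long.

And how does it stand to the carbon it leaves? The same structure shows C7-H7 measuring 1.59 Å. The forecast of 1.45 Å for C7-H7 was 0.14 Å too short, which counts as a hit.

What of the bond between the two heavy atoms? In the calculation it appears as C8-C4 measuring 1.81 Å, with a C8-C4 bond order of 0.58. The future ethene unit shows a C8-C7 bond order of 1.22.

How much of its change has each bond made at the saddle point? For the two bonds to hydrogen, C4-H7 stands at 64% of its change in bond order, and C7-H7 stands at 72% of its change in bond order. For the carbon-carbon bond, C8-C4 stands at 41% of its change in bond order. That bond is less broken, and the ethene fragment less developed, than the forecaster assumed. C4-H7 is further along than C8-C4 at the transition state, and at the transition state, C8-C4 is less advanced than C7-H7. Over all of them, on average the three forming and breaking bonds stand at 59% of their change in bond order at the transition state. Turning to the look of the saddle point: the blind forecast that the transition state would be late does not hold: the transition state is central.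

How do the two sides compare in energy? The computed balance is a reaction energy of 33.0 kcal/mol. For the way back, the data set's energies yield a reverse barrier above the separate products that comes to 42.8 kcal/mol.

How high is the forward climb? It comes out as a barrier above the reactant that comes to 75.8 kcal/mol. As for that height, the blind forecast of 90.0 kcal/mol for the barrier was 14.2 kcal/mol too high.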